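Which bonds have to be made and broken, atom by atom, in `COC(=O)[c:7]1c(=O)o[cH:2][cH:8][cH:4]1.CCS[CH:3]=[CH2:9]>>CCS[C@@H:3]1[C@@H:2]2OC(=O)[C@@:7](C(=O)OC)([CH:4]=[CH:8]2)[CH2:9]1`?

The step drawn here, read from left to right, is a Diels-Alder reaction of a 2-pyrone with an alkene.

The two new bonds are these: C7-C9 forms between a carbon of the pyrone and a carbon of the alkene, and C2-C3 forms between the other two such carbons. Nothing comes apart entirely. Every pair of atoms bonded in the reactants stays bonded in the product, and what gives way is multiple bonding. With the pyrone written with localised double bonds, C7-C4 drops to a single bond and C8-C2 drops to a single bond, while C4-C8 rises to a double bond. In the alkene, C9-C3 drops to a single bond.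

What are the two partners? The pyrone `COC(=O)c1cccoc1=O` is a six-membered ring of five carbons and one oxygen, with a carbonyl group on the ring carbon beside that oxygen. The alkene `C=CSCC` has an ethylthio group on one of its two carbons.

What stands at the reacting atoms of the pyrone? C7 carries the methyl ester group and is bonded to the ring carbonyl carbon, so it holds no hydrogen. C2 carries one hydrogen and is bonded to the ring oxygen. C4 and C8, the two atoms that link C7 and C2 on the other side of the ring, carry one hydrogen each.

And at the reacting atoms of the alkene? C3 carries one hydrogen and the ethylthio group, bonded through sulfur. C9 is the methylene end, with two hydrogens and no other group.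

Which end meets which? The ester-bearing C7 meets the methylene end C9, and C2, the carbon on the ring oxygen, meets the sulfur-bearing C3. The ring oxygen and the sulfur thus stand on neighbouring carbons in the product.

What does the product look like? The structure `CCS[C@H:3]1[CH2:9][C@:7]2(C(=O)OC)[CH:4]=[CH:8][C@H:2]1OC2=O` is bicyclic, with C7 and C2 as its bridgeheads. Three bridges of two atoms each run between them: C4 and C8, joined by the double bond; C9 and C3; and the ring carbonyl carbon with the ring oxygen. C7 has four carbon neighbours: the ester carbon, the ring carbonyl carbon, C4 and C9. C2 has the ring oxygen, C3, C8 and its hydrogen. The methyl ester group remains on C7 and the ethylthio group on C3.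

At B3LYP-D3(BJ)/def2-SVP in the gas phase: electronic energies, counted from the complex of the two partners; a bond's progress is the share made of its change in Wiberg bond order between the path's two ends. The barrier comes to 26.0 kcal/mol, the reaction energy to -14.9 kcal/mol. The saddle point in numbers: C7-C9 2.19 Å (bond order 0.40) and C2-C3 2.15 Å (bond order 0.42). 43%: so far, on the mean, the two forming bonds have come at the saddle point; over 32 steps of the class, computed alike, the median is 40%, and the middle eight tenths run from 37% to 42%: this step lies at the upper edge of that span, within a point of its end. These steps split at their median reaction energy, -13.6 kcal/mol: the more downhill half has its saddle points at a median of 40%, the other half at 42%: in this class the bonds have come less far at the saddle points of the more downhill steps; this step is of the more downhill half. Three classes, computed alike and ordered by their median reaction energies, each with that median and, behind it, the median of how far the bonds have come at its saddle points: an allylboration of an aldehyde, 88 steps: -35.9 kcal/mol, 38%; this step's class, 32 steps: -13.6 kcal/mol, 40%; a 1,3-dipolar cycloaddition of nitrous oxide to an alkene, 75 steps: +0.9 kcal/mol, 42%. In this step's class the bonds have come within 3 points of the class's median in eight of ten or more of the steps: so much to allow for on a next step of the class; less far the more downhill that next step is. At the more reliable ωB97M-V/def2-TZVP the median reaction energy for this step's class would be about -21 kcal/mol in place of -13.6 kcal/mol. At ωB97M-V/def2-TZVP the median reaction energy for the 1,3-dipolar cycloaddition of nitrous oxide to an alkene would be about -5 kcal/mol in place of +0.9 kcal/mol, so over half of the steps counted for it are downhill, not uphill.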